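When I look at a pair like this I start with the drawing. The dipole `[CH2:2]=[N+:9]([CH2-:5])C` is common to both reactions: N9 is its middle atom, with a methyl group and the formal plus charge, C2 is a methylene end double-bonded to N9, and C5 is a methylene end with the formal minus charge. The alkene partner is what changes: `C=CC` in the methyl member, `C=COC(=O)OC` in the methoxycarbonyloxy member. The reaction as drawn for the methyl member is `C[N+:9](=[CH2:2])[CH2-:5].C[CH:1]=[CH2:7]>>C[N:9]1[CH2:2][CH2:7][C@H:1](C)[CH2:5]1`. The labels carry over to the other member. C2-C7 forms and C5-C1 forms, C2-N9 drops to a single bond, C7-C1 drops to a single bond, and the product has a ring of five atoms that holds N9.

The varied group sits directly on C1, an atom that gains a bond. In one member it is a methyl group. In the other it is tied to C1 through an oxygen, and that oxygen carries a carbonyl carbon with a methoxy group on it. C7 has two hydrogens and no substituent in either member.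

That leaves some plain questions. What does this swap on C1 do to the barrier? How far has each new bond come? What charge sits on C1 at the transition state? Where does each step end?

For the energies, here the level is ωB97M-V/def2-TZVP//B3LYP-D3(BJ)/def2-SVP in the gas phase, energies are told in electronic energy and a barrier is measured from the separated molecules, save where something else is named. On the barrier, going from the methyl member to the methoxycarbonyloxy member lowers the barrier in electronic energy above the separated molecules at ωB97M-V/def2-TZVP//B3LYP-D3(BJ)/def2-SVP in the gas phase by 3.3 kcal/mol, from 1.0 kcal/mol to -2.3 kcal/mol.

Now the transition states. Each is a ring of five reacting atoms, endo. Bond orders are Wiberg bond orders in the IAO basis and charges are IAO charges, at B3LYP-D3(BJ)/def2-SVP. The varied group stands on C1. The bond to ask about next is C5-C1, set beside C2-C7. Which of the two has come further in each member? C5-C1 and C2-C7 are about equally far along at the transition state of the methyl member, and at the transition state of the methoxycarbonyloxy member, C5-C1 and C2-C7 are about equally far along. As for the place on the path, the transition state is early in both members. The overall measures come next: the two members are about the same in the mean share of their change in bond order that the two forming bonds have made, the charge on C2, the charge on C5 and the synchronicity, all at the transition state.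

Now the alkene carbons. On C1, the atom that holds the group, the charge on C1 at the transition state of the methyl member, -0.15 e, is more negative than that at the transition state of the methoxycarbonyloxy member, 0.01 e. At the methylene end of the alkene, the calculation has C7 with a charge of -0.33 e at the transition state of the methyl member and C7 with a charge of -0.35 e at the transition state of the methoxycarbonyloxy member.

Then the far end of the step, the finished ring. Here the reaction energy in electronic energy between the separate, relaxed molecules of the two sides at ωB97M-V/def2-TZVP//B3LYP-D3(BJ)/def2-SVP in the gas phase for the methoxycarbonyloxy member, -75.8 kcal/mol, is lower than that for the methyl member, -73.4 kcal/mol.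

The two barriers can also be read from the geometry calculation, where the barrier in electronic energy above the separated molecules at B3LYP-D3(BJ)/def2-SVP in the gas phase for the methoxycarbonyloxy member, -5.8 kcal/mol, is lower than that for the methyl member, -2.1 kcal/mol.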